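`COC(=O)C[C@@:5]1(c2ccccc2)[CH2:4][C:9](=O)[O:1]1`

C5 carries a phenyl ring and a methylene that leads on to a methyl ester group, and it is also bonded to O1 and C4. C9 is the carbonyl carbon of the lactone, and it stands between C4 and O1. The drawn molecule has a four-membered ring.

What happens to these atoms? The step is drawn as `COC(=O)C[C@@:5]1(c2ccccc2)[CH2:4][C:9](=O)[O:1]1>>COC(=O)C[C:5](c1ccccc1)=[O:1].O=[C:9]=[CH2:4]`. As drawn, from left to right, this step is a [2+2] cycloreversion of a beta-lactone to a ketene and a carbonyl compound. C4-C5 breaks and O1-C9 breaks in the same step. C5-O1 rises to a double bond, and C4-C9 rises to a double bond.

How high should the barrier be? The forecaster reasoned that positive character would build at C5 and spread into the phenyl ring. It thought that this would assist the cleavage, but that two strong sigma bonds would still have to go in one transition state.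

What should the step cost overall? The forecaster reasoned that opening the small ring would pay back part of the price. It expected ketene to be a poor functional group beside a normal carbonyl, and it expected the conjugated aryl ketone to help. The forecaster concluded that the step would be clearly uphill, with the barrier standing above that.

Now the calculation. The level is ωB97M-V/def2-TZVP//B3LYP-D3(BJ)/def2-SVP in the gas phase and the energies are given in electronic energy, unless something else is named; a barrier is counted from the reactant at its lowest located minimum. For this saddle point the calculation gives a barrier in electronic energy above the reactant at its lowest located minimum at ωB97M-V/def2-TZVP//B3LYP-D3(BJ)/def2-SVP in the gas phase that comes to 56.0 kcal/mol. The blind forecast of 45.0 kcal/mol for the barrier in electronic energy above the reactant at its lowest located minimum at ωB97M-V/def2-TZVP//B3LYP-D3(BJ)/def2-SVP in the gas phase lies 11.0 kcal/mol under the calculated value.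

Where does the count start? The minimum at the end of the path is a starting point of its own, and from there the count yields a barrier in electronic energy above the minimum at the reactant end of the path at ωB97M-V/def2-TZVP//B3LYP-D3(BJ)/def2-SVP in the gas phase that comes to 55.1 kcal/mol.

What do other functionals say? On the geometries optimised at B3LYP-D3(BJ)/def2-SVP, the saddle point's and those of the minima on both sides, the barrier in electronic energy above the reactant at its lowest located minimum in the gas phase comes to 49.1 kcal/mol at B3LYP-D3(BJ)/def2-SVP, 54.8 kcal/mol at M06-2X/def2-TZVP, 55.1 kcal/mol at PBE0-D3(BJ)/def2-SVP, 59.1 kcal/mol at ωB97X-D/def2-SVP and 56.0 kcal/mol at ωB97M-V/def2-TZVP.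

The shifts come next, one functional at a time. In electronic energy in the gas phase, the change from B3LYP-D3(BJ)/def2-SVP to M06-2X/def2-TZVP//B3LYP-D3(BJ)/def2-SVP raises the barrier, counted from the reactant at its lowest located minimum, by 5.7 kcal/mol. Next, in electronic energy in the gas phase, the change from B3LYP-D3(BJ)/def2-SVP to PBE0-D3(BJ)/def2-SVP//B3LYP-D3(BJ)/def2-SVP raises the barrier, counted from the reactant at its lowest located minimum, by 6.0 kcal/mol. Finally, in electronic energy in the gas phase, the change from B3LYP-D3(BJ)/def2-SVP to ωB97X-D/def2-SVP//B3LYP-D3(BJ)/def2-SVP raises the barrier, counted from the reactant at its lowest located minimum, by 10.0 kcal/mol.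

Where does the step lead? The path has a reaction energy of 22.4 kcal/mol in electronic energy between the minima at the two ends of the path at ωB97M-V/def2-TZVP//B3LYP-D3(BJ)/def2-SVP in the gas phase. The geometry's own functional has a reaction energy of 19.3 kcal/mol in electronic energy between the minima at the two ends of the path at B3LYP-D3(BJ)/def2-SVP in the gas phase. The fragments reach a reaction energy of 28.5 kcal/mol in electronic energy between the separate, relaxed molecules of the two sides at ωB97M-V/def2-TZVP//B3LYP-D3(BJ)/def2-SVP in the gas phase. The blind forecast of 21.0 kcal/mol for the reaction energy in electronic energy between the separate, relaxed molecules of the two sides at ωB97M-V/def2-TZVP//B3LYP-D3(BJ)/def2-SVP in the gas phase lies 7.5 kcal/mol under the calculated value.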